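Start with the bonds, and read them off the drawing: `N#CC[C:4]#[N+:9][S-:5].C[C:2](c1cccnc1)=[CH2:7]>>C[C@:2]1(c2cccnc2)[S:5][N:9]=[C:4](CC#N)[CH2:7]1`. You have to make two new bonds, C4-C7 and S5-C2. What do the partners bring to them? In the left-hand molecule, C4 is triply bonded to N9, N9 carries a formal plus charge, and S5, bonded to N9, carries a formal minus charge. In the right-hand molecule, C7 is the methylene end of the double bond, and C2 bears the methyl group and the pyridine ring. Now look at the old bonds: C7-C2 drops to a single bond, and C4-N9 goes from triple to double as drawn. The product, `C[C@@]1(c2cccnc2)CC(CC#N)=NS1`, holds a five-membered ring with sulfur and nitrogen side by side.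

As drawn, from left to right, this step is a 1,3-dipolar cycloaddition of a nitrile sulfide to an alkene.

How high is the barrier of this step? One saddle point can be quoted with several numbers, all of them correct. Which kind of energy do you mean? From which zero do you count? Keep both questions open while we fix a convention: the level is ωB97M-V/def2-TZVP//B3LYP-D3(BJ)/def2-SVP in the gas phase and the energies are given in electronic energy, unless something else is named; a barrier is counted from the separated molecules.

The ladder of energies starts here: the step has a 6.1 kcal/mol barrier in electronic energy above the separated molecules at ωB97M-V/def2-TZVP//B3LYP-D3(BJ)/def2-SVP in the gas phase. What is the next rung? The step shows a 6.9 kcal/mol barrier in electronic energy with zero-point energy above the separated molecules at ωB97M-V/def2-TZVP//B3LYP-D3(BJ)/def2-SVP in the gas phase. And the rung after that? Here you meet a 6.7 kcal/mol barrier in enthalpy above the separated molecules at ωB97M-V/def2-TZVP//B3LYP-D3(BJ)/def2-SVP in the gas phase. Now take the step to free energy, where the calculation arrives at a 19.7 kcal/mol barrier in free energy (harmonic, 1 atm) above the separated molecules at ωB97M-V/def2-TZVP//B3LYP-D3(BJ)/def2-SVP in the gas phase. Read as a shift, going from electronic energy to free energy (harmonic, 1 atm) at B3LYP-D3(BJ)/def2-SVP in the gas phase raises the barrier, counted from the separated molecules, by 13.6 kcal/mol.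

How are the soft vibrations handled? Grimme's treatment gives each vibration an entropy between that of a harmonic oscillator and that of a free rotor, the closer to the rotor the softer the vibration, while zero-point energy and enthalpy stay harmonic. With that treatment, the step carries a 20.7 kcal/mol barrier in free energy (low modes after Grimme, 1 atm) above the separated molecules at ωB97M-V/def2-TZVP//B3LYP-D3(BJ)/def2-SVP in the gas phase.

What about the standard state? Keep the harmonic vibrations and you reach a 17.9 kcal/mol barrier in free energy (harmonic, 1 M) above the separated molecules at ωB97M-V/def2-TZVP//B3LYP-D3(BJ)/def2-SVP in the gas phase. Grimme's treatment on that standard state brings you to an 18.8 kcal/mol barrier in free energy (low modes after Grimme, 1 M) above the separated molecules at ωB97M-V/def2-TZVP//B3LYP-D3(BJ)/def2-SVP in the gas phase.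

Now the second question: where does the count begin? So far it has begun at the separated molecules. The two partners also form a complex, and that gives you a second zero. From it, the saddle point shows a 14.1 kcal/mol barrier in electronic energy above the complex of the two partners at ωB97M-V/def2-TZVP//B3LYP-D3(BJ)/def2-SVP in the gas phase. Beside that stands a 15.3 kcal/mol barrier in free energy (harmonic, 1 atm) above the complex of the two partners at ωB97M-V/def2-TZVP//B3LYP-D3(BJ)/def2-SVP in the gas phase.

How far apart do the two zeros lie? Counted from the complex of the two partners the barrier in electronic energy at B3LYP-D3(BJ)/def2-SVP in the gas phase is 10.7 kcal/mol higher than counted from the separated molecules. The depth of the complex is no sharp number here: in a double-zeta basis close partners borrow each other's basis functions, and that lowers both the complex and the transition state by a few kcal/mol against the separated molecules.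

Where does the step lead? The path shows a reaction energy in electronic energy between the minima at the two ends of the path at ωB97M-V/def2-TZVP//B3LYP-D3(BJ)/def2-SVP in the gas phase that comes to -47.8 kcal/mol. It also shows a reaction energy in electronic energy between the minima at the two ends of the path at B3LYP-D3(BJ)/def2-SVP in the gas phase that comes to -37.5 kcal/mol.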